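When this ring gives up its nitrogen, how far apart do the two bonds to the ring carbon stand at the saddle point, and how high is the climb to reach it?

The reaction as drawn is `F[C@:9]1(CC2CCC2)[N:3]=[N:8]1>>F[C:9]CC1CCC1.[N:3]#[N:8]`. As drawn, from left to right, this step is a loss of dinitrogen from a diazirine to a carbene.

Which bonds have to change? C9 is bonded to both N3 and N8, and dinitrogen leaves as a separate molecule. C9-N3 and C9-N8 therefore both break, and no new bond to C9 forms. N3-N8 is drawn double on the left and triple on the right.

Which groups sit on the reacting carbon? C9 bears a fluorine and a methylene group, and the methylene is joined to a cyclobutane ring. Both stay on C9 in the product, which has only these two bonds at that carbon.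

Do the two breaking bonds stretch alike? They begin as a near pair, with a C9-N3 distance of 1.44 Å at the reactant end of the path and a C9-N8 distance of 1.43 Å. The saddle point has C9-N3 at 2.03 Å and C9-N8 at 1.72 Å at the transition state.

Distances are one measure, and bond orders are another. Here, the charges are IAO charges and the bond orders are of Wiberg's kind, in the IAO basis, at B3LYP-D3(BJ)/def2-SVP. The optimised saddle point has a bond order of 0.54 for C9-N3 at the transition state, a bond order of 0.68 for C9-N8 and a bond order of 2.35 for N3-N8.

How far has each bond come? C9-N3 has covered 45% of the way to its product bond order, and C9-N8 has covered 30% of the way to its product bond order. On average the two breaking bonds stand at 37% of their change in bond order.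

Where does that place the saddle point between reactant and products? In the calculation, the saddle point is early.

Is there a stopping point on the way, with one carbon-nitrogen bond gone and the other still intact? For this path, along the path the bonds change in one stage.

Which atoms see their charge change on the way up? The calculation places a charge of 0.43 e on C9 at the reactant end of the path and a charge of 0.24 e on C9 at the transition state. Next to it, N8 goes from a charge of -0.09 e on N8 at the reactant end of the path to a charge of -0.01 e on N8 at the transition state.

Now the height of the climb, which needs a stated convention: unless something else is named, an energy here is an electronic energy at B3LYP-D3(BJ)/def2-TZVP on geometries from B3LYP-D3(BJ)/def2-SVP in the gas phase and a barrier is counted from the reactant at its lowest located minimum. The step has to pass a 31.8 kcal/mol barrier at B3LYP-D3(BJ)/def2-TZVP//B3LYP-D3(BJ)/def2-SVP in the gas phase, in electronic energy, above the reactant at its lowest located minimum.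

Where does the step end, once the carbene and dinitrogen have parted? The calculation gives a reaction energy of 7.3 kcal/mol at B3LYP-D3(BJ)/def2-TZVP//B3LYP-D3(BJ)/def2-SVP in the gas phase, in electronic energy, between the separate, relaxed molecules of the two sides.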